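What does trading a methyl group for a vinyl group on one azide nitrogen do to the cycloaddition with an alkyne? Let us put both reactions on the board. The methyl member runs `C[N:1]=[N+:2]=[N-:6].CC(C)OC[C:9]#[CH:8]>>CC(C)OC[c:9]1[n:1](C)[n:2][n:6][cH:8]1`, and the vinyl member runs `C=C[N:1]=[N+:2]=[N-:6].CC(C)OC[C:9]#[CH:8]>>C=C[n:1]1[n:2][n:6][cH:8][c:9]1COC(C)C`. The alkyne partner is `C#CCOC(C)C` in both.

We read the labels first. N1 joins C9, which carries the ether side chain, and N6 joins C8, which carries a hydrogen. Two bonds form, N1-C9 and N6-C8. Each product holds a five-membered ring of three nitrogens and two carbons. The group we change stands directly on N1, an atom that gains a bond in this step. N6, at the other end of the azide, sits two bonds away from N1 and carries no group at all. The alkyne partner stays untouched.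

That leaves us with some open questions. Does the barrier move at all? Does the bond growing from N1 look different between the two members? Does the bond at the other end of the azide take any notice? And where does each reaction end?

We fix our terms on the board: unless something else is named, an energy here is an electronic energy at ωB97M-V/def2-TZVP on geometries from B3LYP-D3(BJ)/def2-SVP in the gas phase and a barrier is counted from the separated molecules. In the calculation, going from the methyl member to the vinyl member raises the barrier in electronic energy above the separated molecules at ωB97M-V/def2-TZVP//B3LYP-D3(BJ)/def2-SVP in the gas phase by 1.2 kcal/mol, from 16.8 kcal/mol to 18.0 kcal/mol.

Now we turn to the transition states, bond by bond, and for any talk of progress we note that bond orders are Wiberg bond orders in the IAO basis, at B3LYP-D3(BJ)/def2-SVP. We begin at the changed atom, where the optimised structures have N1-C9 measuring 2.19 Å at the transition state of the methyl member, beside N1-C9 measuring 2.22 Å at the transition state of the vinyl member. At the other end of the azide, we find N6-C8 measuring 2.17 Å at the transition state of the methyl member, beside N6-C8 measuring 2.14 Å at the transition state of the vinyl member.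

Which of the two new bonds has come further in each member? At the transition state of the methyl member, N6-C8 and N1-C9 are about equally far along, and N6-C8 and N1-C9 are about equally far along at the transition state of the vinyl member. Setting the two members side by side, the two members are about the same in the mean share of their change in bond order that the two forming bonds have made and the synchronicity, all at the transition state. And where on the path does the saddle point lie? The transition state is early in both members.

Next we go to the end of the path, the finished rings. Here the reaction energy in electronic energy between the separate, relaxed molecules of the two sides at ωB97M-V/def2-TZVP//B3LYP-D3(BJ)/def2-SVP in the gas phase for the vinyl member, -74.0 kcal/mol, is higher than that for the methyl member, -77.8 kcal/mol.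

One look back at the barriers remains, this time on the geometries' own footing: the barrier in electronic energy above the separated molecules at B3LYP-D3(BJ)/def2-SVP in the gas phase for the methyl member, 10.3 kcal/mol, and that for the vinyl member, 10.4 kcal/mol, are about the same.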